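In the diene `Cl[C:7]1=[CH:5]C[CH:3]=[CH:2]1` a chlorine atom sits on C7, an inner carbon of the conjugated unit that runs C5, C7, C2, C3, and a methylene group joins the two ends C5 and C3 into a five-membered ring. In the partner `O=[N+]([O-])[CH:9]=[CH2:8]` the nitro group stands on C9, while C8 is an unsubstituted methylene end. The product `O=[N+]([O-])[C@H:9]1[C@H:3]2C[C@H:5]([C:7](Cl)=[CH:2]2)[CH2:8]1` tells which atoms meet. C5-C8 forms and C3-C9 forms, so the nitro-bearing carbon is attached to the diene end remote from the chlorine. C5-C7 drops to a single bond, C2-C3 drops to a single bond and C8-C9 drops to a single bond, while C7-C2 rises to a double bond that still carries the chlorine. At the saddle point the reacting atoms form a ring of six atoms, and the approach is exo.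

How high is this saddle point above the two molecules, and how does the answer depend on the level at which the energy is evaluated? The saddle point and the minima on both sides were optimised once, and every other level is a single point on those geometries. For the convention, the level is B3LYP-D3(BJ)/def2-SVP in the gas phase and the energies are given in electronic energy, unless something else is named; a barrier is counted from the separated molecules.

The shifts come before the barriers themselves. Within the geometry's own level one term can be separated out: at B3LYP-D3(BJ)/def2-SVP, in electronic energy, the D3(BJ) dispersion term lowers the barrier, counted from the separated molecules, by 8.9 kcal/mol. Next comes the other basis set under the same name: set against B3LYP-D3(BJ)/def2-SVP, B3LYP-D3(BJ)/def2-TZVP//B3LYP-D3(BJ)/def2-SVP raises the barrier, counted from the separated molecules, by 4.4 kcal/mol, both in electronic energy in the gas phase. Turning to a different functional family, set against B3LYP-D3(BJ)/def2-SVP, M06-2X/6-31G(d)//B3LYP-D3(BJ)/def2-SVP raises the barrier, counted from the separated molecules, by 2.5 kcal/mol, both in electronic energy in the gas phase. For the remaining pair of levels, set against B3LYP-D3(BJ)/def2-SVP, ωB97X-D/def2-SVP//B3LYP-D3(BJ)/def2-SVP raises the barrier, counted from the separated molecules, by 4.4 kcal/mol, both in electronic energy in the gas phase. With the second basis set of that pair, set against B3LYP-D3(BJ)/def2-SVP, ωB97X-D/def2-TZVP//B3LYP-D3(BJ)/def2-SVP raises the barrier, counted from the separated molecules, by 8.5 kcal/mol, both in electronic energy in the gas phase.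

What do the barriers themselves come to? Computed for this exo saddle point, on the geometries optimised at B3LYP-D3(BJ)/def2-SVP, the saddle point's and those of the minima on both sides, the barrier in electronic energy above the separated molecules in the gas phase comes to 3.9 kcal/mol at B3LYP-D3(BJ)/def2-SVP, 12.8 kcal/mol at B3LYP/def2-SVP, 8.3 kcal/mol at B3LYP-D3(BJ)/def2-TZVP, 6.4 kcal/mol at M06-2X/6-31G(d), 8.3 kcal/mol at ωB97X-D/def2-SVP and 12.4 kcal/mol at ωB97X-D/def2-TZVP.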